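`FC(F)(F)[C:7]([CH:3]=[C:5]=[O:9])=[O:1].CS[C:2]#[CH:4]`

What sits on or next to the reacting atoms? In `[O:9]=[C:5]=[CH:3][C:7](=[O:1])C(F)(F)F`, the partner shared by all four members, O1 is a carbonyl oxygen on C7. C7 also bears a trifluoromethyl group. C3, which carries one hydrogen, links C7 to C5, and C5 is the ketene carbon that holds O9. The other partner is a terminal alkyne. Its end carbon C4 carries a hydrogen, and its inner carbon C2 carries the group that varies. For the methylthio member the whole change is drawn as `FC(F)(F)[C:7]([CH:3]=[C:5]=[O:9])=[O:1].CS[C:2]#[CH:4]>>CS[c:2]1[o:1][c:7](C(F)(F)F)[cH:3][c:5](=[O:9])[cH:4]1`.

Which bonds change? Two bonds form in every member, O1-C2 and C5-C4. As drawn, C3-C5 drops to a single bond, O1-C7 drops to a single bond, C2-C4 drops from a triple to a double bond, and C7-C3 rises to a double bond. The product of the methylthio member, `CSc1cc(=O)cc(C(F)(F)F)o1`, contains a six-membered ring, and the other three products carry the same ring.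

What differs from member to member? Only the group on C2, as the four alkynes show: `[CH:4]#[C:2]SC`, `[CH:4]#[C:2]C`, `[CH:4]#[C:2]C(F)(F)F` and `[CH:4]#[C:2]Cl`. By the atom bound to C2, the members fall into three sets. The methyl and trifluoromethyl members attach a carbon, which carries three hydrogens in one case and three fluorines in the other. The methylthio member attaches a sulfur, which carries a methyl group. The chloro member attaches a chlorine. In each member the group stands directly on the carbon that receives O1, and C4 is the next atom along the alkyne. In `[O:9]=[c:5]1[cH:3][c:7](C(F)(F)F)[o:1][c:2](C(F)(F)F)[cH:4]1` the ring oxygen O1 has a trifluoromethyl group on the carbon at each side.

What order of barriers would the structures alone lead one to? The forecaster reasoned that the trifluoromethyl group on C7 would make the ketene partner strongly electron-poor, and that the alkyne would serve as the electron-rich component. It reasoned that attack of the alkyne on C5 would lead the bond making. The forecaster expected that positive character would develop at C2 and that O1 would quench it. The barrier should then depend on how well the group on C2 feeds electrons into the alkyne and eases an electron-deficient C2. The forecaster judged that the methylthio group would be the best donor, and that its polarizable sulfur lone pair would conjugate with the neighbouring carbon. That member should therefore have the lowest barrier. The methyl group should give a somewhat higher one. The forecaster reasoned that the inductive pull of the chloro group would outweigh its lone pair. The chloro member should therefore come third. The trifluoromethyl group should give the highest barrier because it would only withdraw electrons.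

How high are the barriers? For the energies that come next, the level is ωB97M-V/def2-TZVP//B3LYP-D3(BJ)/def2-SVP in the gas phase and the energies are given in electronic energy, unless something else is named; a barrier is counted from the separated molecules. The blind forecast that the barriers would rise in the order the methylthio member, the methyl member, the chloro member and the trifluoromethyl member holds: in rising order of the barrier in electronic energy above the separated molecules at ωB97M-V/def2-TZVP//B3LYP-D3(BJ)/def2-SVP in the gas phase: the methylthio member, 9.8 kcal/mol; the methyl member, 17.4 kcal/mol; the chloro member, 21.2 kcal/mol; the trifluoromethyl member, 22.8 kcal/mol. The four barriers span a range of 13.0 kcal/mol between the lowest and the highest value of the barrier in electronic energy above the separated molecules at ωB97M-V/def2-TZVP//B3LYP-D3(BJ)/def2-SVP in the gas phase in the series. Beside it stands a range of 12.7 kcal/mol between the lowest and the highest value of the barrier in electronic energy above the separated molecules at B3LYP-D3(BJ)/def2-SVP in the gas phase in the series.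

Does the reaction energy go along with the barrier? Across the four reactions, in rising order of the reaction energy in electronic energy between the separate, relaxed molecules of the two sides at ωB97M-V/def2-TZVP//B3LYP-D3(BJ)/def2-SVP in the gas phase: the chloro member, -61.4 kcal/mol; the methyl member, -58.6 kcal/mol, and the trifluoromethyl member, -58.3 kcal/mol, about the same; the methylthio member, -57.1 kcal/mol. Among the four members, in four of the five pairs that differ in both, the lower barrier in electronic energy above the separated molecules at ωB97M-V/def2-TZVP//B3LYP-D3(BJ)/def2-SVP in the gas phase goes with the higher reaction energy between the separate, relaxed molecules of the two sides, in the other one with the lower; in one further pair the barrier differs though the reaction energy does not.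

Now the charges at the transition state. By bond order is meant the Wiberg bond order in the IAO basis, by charge the IAO charge, at B3LYP-D3(BJ)/def2-SVP. At the alkyne end carbon, in rising order of the charge on C4 at the transition state: the chloro member, -0.26 e, and the methyl member, -0.26 e, about the same; the trifluoromethyl member, -0.23 e, and the methylthio member, -0.22 e, about the same. And does the charge on C2 go along with the barrier? For that atom, in rising order of the charge on C2 at the transition state: the methylthio member, -0.12 e; the chloro member, 0.04 e, and the trifluoromethyl member, 0.04 e, about the same; the methyl member, 0.16 e. Among the four members, in three of the five pairs that differ in both, the lower barrier in electronic energy above the separated molecules at ωB97M-V/def2-TZVP//B3LYP-D3(BJ)/def2-SVP in the gas phase goes with the more negative charge on C2 at the transition state, in the other two with the more positive: the two do not go one way together; in one further pair the barrier differs though that charge does not.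

Then the geometries of the transition states. For their place on the path, the transition state is early in all four members. One of the two new bonds is C5-C4. For this bond, in rising order of the length of C5-C4 at the transition state: the methyl member, 1.96 Å; the chloro member, 2.00 Å; the methylthio member, 2.09 Å; the trifluoromethyl member, 2.14 Å. In the methylthio case C5-C4 is further along than O1-C2 at the transition state of the methylthio member, and likewise C5-C4 is further along than O1-C2 at the transition state of the methyl member. At the transition state of the chloro member, O1-C2 is less advanced than C5-C4.

Does the O1-C2 distance go along with the barrier? Across the series, in rising order of the length of O1-C2 at the transition state: the trifluoromethyl member, 2.12 Å; the chloro member, 2.34 Å; the methyl member, 2.39 Å; the methylthio member, 2.84 Å. Among the four members, the O1-C2 distance at the transition state shrinks as the barrier in electronic energy above the separated molecules at ωB97M-V/def2-TZVP//B3LYP-D3(BJ)/def2-SVP in the gas phase rises.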